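Start with what sits where, and keep the drawing in front of you: `C[CH:4]=[N+:5]=[N-:9].CC[N:2]=[C:7]=[S:1]>>CC/[N:2]=[C:7]1\[N:9]=[N:5][C@@H:4](C)[S:1]1`. Here partner A is `C[CH:4]=[N+:5]=[N-:9]`, which bears C4, N5 and N9, and partner B is `CC[N:2]=[C:7]=[S:1]`, which bears S1, N2 and C7. On partner A, C4 carries a methyl group and one hydrogen and is joined to N5, and N9 stands at the end of the chain, bonded to N5 alone. On partner B, the ethyl group sits on N2, and C7 stands between N2 and S1, with a double bond to each. Neither C7 nor S1 bears any other group.

The step drawn here, read from left to right, is a 1,3-dipolar cycloaddition of a diazo compound to an isothiocyanate. This way round at the carbon-sulfur double bond is one of several ways in which these two partners could add: at either double bond of the isothiocyanate group, and either way round at each; calculation alone does not settle which way such partners take in an experiment.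

What has to change? Two bonds form: C4-S1 and N9-C7. C4-N5 drops to a single bond, and S1-C7 drops to a single bond. The product holds a five-membered ring, and the ethyl-bearing nitrogen stays outside it.

That leaves you with some open questions. Does an intermediate stand between the two ends of the path? What does the saddle point look like? Which partner hands electrons to the other?

Take the path itself. The path runs in one stage. The saddle point has a single imaginary frequency of 454i cm-1.

How long are the new bonds there? The optimised structure has C4-S1 at 2.41 Å and N9-C7 at 2.10 Å at the transition state. Compare C4-S1 at 1.83 Å at the product end of the path and N9-C7 at 1.46 Å.

Now you need a measure of bonding. By bond order is meant the Wiberg bond order in the IAO basis, by charge the IAO charge, at B3LYP-D3(BJ)/def2-SVP. The bond order of C4-S1 at the transition state, 0.38, and that of N9-C7, 0.37, are about the same. How far has each one come? C4-S1 has covered 39% of the way to its product bond order at the transition state, and N9-C7 has covered 36% of the way to its product bond order. On average the two forming bonds stand at 38% of their change in bond order, and the saddle point is early. What about the two bonds that are on their way to single bonds? The saddle point holds a bond order of 1.32 for C4-N5 at the transition state and a bond order of 1.49 for S1-C7.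

Which way does charge move? In the calculation, partner A has given up 0.13 e of charge at the transition state, and partner B has taken up 0.13 e of charge at the transition state. Now the orbitals of the two partners: the gap from the HOMO of partner B to the LUMO of partner A at B3LYP-D3(BJ)/def2-SVP, 5.3 eV, is smaller than the gap from the HOMO of partner A to the LUMO of partner B at B3LYP-D3(BJ)/def2-SVP, 5.7 eV.

Only now do we come to energy, so how high is the climb? What follows is electronic energy at ωB97M-V/def2-TZVP on geometries from B3LYP-D3(BJ)/def2-SVP in the gas phase, with each barrier counted from the complex of the two partners, wherever nothing else is named. The calculation gives a barrier of 24.4 kcal/mol in electronic energy above the complex of the two partners at ωB97M-V/def2-TZVP//B3LYP-D3(BJ)/def2-SVP in the gas phase. And where does the step end? It closes with a -17.2 kcal/mol reaction energy in electronic energy between the minima at the two ends of the path at ωB97M-V/def2-TZVP//B3LYP-D3(BJ)/def2-SVP in the gas phase.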